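The bonds to be made in `c1ccc(O/[CH:9]=[CH:2]/[CH:7]=[CH2:8])cc1.CC(=O)[C:5]#[CH:1]>>CC(=O)[C:5]1=[CH:1][CH2:8][CH:7]=[CH:2][C@H:9]1Oc1ccccc1` are C8-C1 and C9-C5. No bond is drawn as lost outright; the remaining changes are changes of order among bonds already present. C1-C5, the triple bond of the alkyne, becomes a double bond in the product. C2-C9 drops to a single bond, C8-C7 drops to a single bond, and C7-C2 rises to a double bond. In the product, C5, C1, C8, C7, C2 and C9 stand in a six-membered ring, with the acetyl group on C5 and the phenoxy group on C9.

The step drawn here, read from left to right, is a Diels-Alder reaction with an alkyne as the dienophile. Turning an acyl group about its bond to the alkyne carbon can give more than one saddle point, and only one of them is given here, so its barrier is not shown to be the lowest; in a check of twelve reactions of ester and ketone alkynes (b3lyp-d3bj with def2-svp, three starts each, one group turned) two or three were found, the next about as high as the lowest on ten.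

At the saddle point the reacting atoms form a ring of six atoms. That saddle point and the minima on both sides were optimised at B3LYP-D3(BJ)/def2-SVP, and every other level discussed here is a single point on those structures. Two questions are open at this stage. How high is the barrier at the level of the optimisation? And how far does that number differ when other levels are applied to the same structures?

The setting, unless another is named: electronic energy, B3LYP-D3(BJ)/def2-SVP, the gas phase, with a barrier measured from the separated molecules. For the structures in hand, the calculation finds a barrier of 7.5 kcal/mol at B3LYP-D3(BJ)/def2-SVP in the gas phase, in electronic energy, above the separated molecules. The overall change from the two reactants to the product comes out as a -66.9 kcal/mol reaction energy at B3LYP-D3(BJ)/def2-SVP in the gas phase, in electronic energy, between the separate, relaxed molecules of the two sides.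

The name of this level includes a dispersion term, which raises the question of what that term contributes at the saddle point. At B3LYP-D3(BJ)/def2-SVP, in electronic energy, the D3(BJ) dispersion term lowers the barrier, counted from the separated molecules, by 10.4 kcal/mol. Removal of the term leaves a barrier of 17.9 kcal/mol at B3LYP/def2-SVP//B3LYP-D3(BJ)/def2-SVP in the gas phase, in electronic energy, above the separated molecules. For the overall change, the same single point has a -56.9 kcal/mol reaction energy at B3LYP/def2-SVP//B3LYP-D3(BJ)/def2-SVP in the gas phase, in electronic energy, between the separate, relaxed molecules of the two sides.

Three further single points remain, each differing from the level of the optimisation in method and in basis set. What does each of them give for this one saddle point? The first of the three yields a barrier of 13.5 kcal/mol at M06-2X/6-311+G(d,p)//B3LYP-D3(BJ)/def2-SVP in the gas phase, in electronic energy, above the separated molecules, and for the overall change it yields a -63.9 kcal/mol reaction energy at M06-2X/6-311+G(d,p)//B3LYP-D3(BJ)/def2-SVP in the gas phase, in electronic energy, between the separate, relaxed molecules of the two sides. Against the level of the optimisation, from B3LYP-D3(BJ)/def2-SVP to M06-2X/6-311+G(d,p)//B3LYP-D3(BJ)/def2-SVP the barrier, counted from the separated molecules, rises by 6.0 kcal/mol; both barriers are in electronic energy in the gas phase.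

The last two single points share one basis set. One of them comes to a barrier of 15.9 kcal/mol at ωB97X-D/def2-TZVP//B3LYP-D3(BJ)/def2-SVP in the gas phase, in electronic energy, above the separated molecules, with a -64.7 kcal/mol reaction energy at ωB97X-D/def2-TZVP//B3LYP-D3(BJ)/def2-SVP in the gas phase, in electronic energy, between the separate, relaxed molecules of the two sides. Its shift is a clause of its own: from B3LYP-D3(BJ)/def2-SVP to ωB97X-D/def2-TZVP//B3LYP-D3(BJ)/def2-SVP the barrier, counted from the separated molecules, rises by 8.4 kcal/mol; both barriers are in electronic energy in the gas phase. The other comes to a barrier of 15.6 kcal/mol at ωB97M-V/def2-TZVP//B3LYP-D3(BJ)/def2-SVP in the gas phase, in electronic energy, above the separated molecules, with a -65.2 kcal/mol reaction energy at ωB97M-V/def2-TZVP//B3LYP-D3(BJ)/def2-SVP in the gas phase, in electronic energy, between the separate, relaxed molecules of the two sides. For this last level, from B3LYP-D3(BJ)/def2-SVP to ωB97M-V/def2-TZVP//B3LYP-D3(BJ)/def2-SVP the barrier, counted from the separated molecules, rises by 8.1 kcal/mol; both barriers are in electronic energy in the gas phase.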